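`O=[S@:1]1[O:2][CH2:8][CH:3]=[CH:9][C@@H:5]1c1ccc(Br)cc1`

A para-bromophenyl group and one hydrogen sit on C5, the carbon bonded to S1, and two hydrogens sit on C8, the carbon bonded to O2: `O=[S@:1]1[O:2][CH2:8][CH:3]=[CH:9][C@@H:5]1c1ccc(Br)cc1>>O=[S:1]=[O:2].Brc1ccc(/[CH:5]=[CH:9]/[CH:3]=[CH2:8])cc1`. The step drawn here, read from left to right, is a retro-hetero-Diels-Alder loss of sulfur dioxide from a sultine to a diene. The sultine `O=[S@:1]1[O:2][CH2:8][CH:3]=[CH:9][C@@H:5]1c1ccc(Br)cc1` is a ring of six atoms, running S1, O2, C8, C3, C9, C5 and back to S1. Outside the ring, S1 carries a doubly bonded oxygen, and S1 and C5 are both drawn as stereocentres. C3 and C9 share the carbon-carbon double bond of the ring, and each bears one hydrogen. Two separate molecules stand on the product side. The first, `O=[S:1]=[O:2]`, is sulfur dioxide, in which S1 is doubly bonded to O2 and to the outer oxygen. The second, `[CH2:8]=[CH:3]/[CH:9]=[CH:5]/c1ccc(Br)cc1`, is an open-chain diene with the para-bromophenyl group on C5 and a methylene end at C8, drawn trans across C5-C9. Two bonds break: C5-S1 and C8-O2. C5-C9 and C3-C8 each rise to a double bond, C9-C3 drops to a single bond, and O2-S1 rises to a double bond. One set of geometries, optimised at B3LYP-D3(BJ)/def2-SVP, serves both levels; all energies are electronic energies in the gas phase; each reaction energy is taken between the separate, relaxed molecules of the two sides. This step's reaction energy reads 11.4 kcal/mol at B3LYP-D3(BJ)/def2-SVP and 0.3 kcal/mol at B3LYP-D3(BJ)/def2-TZVP: a shift of -11.1 kcal/mol. Within the class, over 326 counted steps, the median shift is -10.8 kcal/mol and eight of ten fall between -11.6 kcal/mol and -10.1 kcal/mol; among those counted, this step lies inside that span. With a further step of this class in hand, take 10.8 kcal/mol off its reaction energy at B3LYP-D3(BJ)/def2-SVP to estimate the one at B3LYP-D3(BJ)/def2-TZVP, with a margin of 0.8 kcal/mol, that span's farthest reach from its median; such a margin covers the move from one level to the other and says nothing of the error left at the second. Applied to this step, the rule turns 11.4 kcal/mol into 0.6 kcal/mol (less 10.8 kcal/mol); the calculation at B3LYP-D3(BJ)/def2-TZVP has 0.3 kcal/mol, 0.3 kcal/mol away, inside the margin.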